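Let us begin at the reactant end of the path, with both molecules still as drawn. You have this reaction in front of you: `C/[CH:4]=[N+:2](/C)[O-:3].C[C:7](C(F)(F)F)=[O:8]>>C[C@@H:4]1[N:2](C)[O:3][C@:7](C)(C(F)(F)F)[O:8]1`. The step drawn here, read from left to right, is a 1,3-dipolar cycloaddition of a nitrone to a carbonyl group.

Take the left-hand molecule. C4 carries a methyl group and one hydrogen, and it is double-bonded to N2. N2 bears the formal positive charge, a methyl group of its own and O3, and O3 bears the formal negative charge. Turn to the second molecule: C7 is the carbonyl carbon, double-bonded to O8, and it carries a methyl group and a trifluoromethyl group.

Now compare with the product side of the drawing, and you can read off what has to happen. Two bonds form, C4-O8 and O3-C7. C4-N2 drops to a single bond, and O8-C7 drops to a single bond. The product holds a five-membered ring of two carbons, two oxygens and one nitrogen. You can walk round it: C4, N2, O3, C7, O8 and back to C4. C7 now bears both ring oxygens, and C4 bears one oxygen and N2.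

Two conventions for what comes. Barriers are counted from the complex of the two partners; unless something else is named they are given in electronic energy, in the gas phase, at B3LYP-D3(BJ)/def2-SVP. The charges are IAO charges and the bond orders are of Wiberg's kind, in the IAO basis. As for the outline of the path, the path has a single stage.

Keep your eyes on C4-O8 and O3-C7. 1% into the stretch of the path in which the bonds change, the electronic energy at B3LYP-D3(BJ)/def2-SVP in the gas phase stands at 2.0 kcal/mol above the complex of the two partners; C4-O8 is 2.68 Å long (bond order 0.04), O3-C7 is 2.27 Å long (0.13).

Where does the transition state lie? The transition state comes at 61% of the stretch of the path in which the bonds change. In the calculation its shape is endo: the methyl group on C7, the reacting carbonyl carbon, points to the side of N2, the middle atom of the dipole.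

How high is the barrier? The calculation arrives at a barrier in electronic energy above the complex of the two partners at B3LYP-D3(BJ)/def2-SVP in the gas phase that comes to 13.8 kcal/mol. Right beside it stands a barrier in electronic energy above the complex of the two partners at ωB97M-V/def2-TZVP//B3LYP-D3(BJ)/def2-SVP in the gas phase that comes to 12.6 kcal/mol.

How far have the two forming bonds come there? The two forming bonds have made 45% of their change in bond order at the transition state, on average: by that measure (under 40% early, over 60% late) it is central; where it lies on the way, in per cent of the stretch, is another measure.

On the other side of the saddle point, turn back to C4-O8 and O3-C7. 74% into the stretch of the path in which the bonds change, the electronic energy at B3LYP-D3(BJ)/def2-SVP in the gas phase stands at 11.2 kcal/mol above the complex of the two partners; C4-O8 is 1.87 Å long (bond order 0.51), O3-C7 is 1.64 Å long (0.70). The point at 74% of that stretch is not the path's end: its energy stands 18.5 kcal/mol above the minimum at the product end of the path. The whole step comes out with a reaction energy of -7.3 kcal/mol in electronic energy between the minima at the two ends of the path at B3LYP-D3(BJ)/def2-SVP in the gas phase.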